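A: How high is the pass between the two sides of `C[C@H:1]1[S:7][CH:8]=[C:3]1Oc1ccccc1>>C/[CH:1]=[C:3](\Oc1ccccc1)[CH:8]=[S:7]`?

B: Read the structures before any energy. What stands on the left?

A: A four-membered ring with one sulfur atom in it. C1 carries the methyl group and a hydrogen, C8 carries a hydrogen, and C3 carries the phenoxy group.

B: What has to change on the way to the right side?

A: S7-C1 breaks. S7-C8 rises to a double bond, C3-C1 rises to a double bond, and C8-C3 drops to a single bond. The methyl group stays on C1 and the phenoxy group stays on C3.

B: Give it its name.

A: As drawn, from left to right, this step is a four-electron ring opening of a 2H-thiete.

B: Then take the bond that breaks. How long is S7-C1 at the top of the pass?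

A: Along the path, the optimised structures have an S7-C1 distance of 1.89 Å at the reactant end of the path and then an S7-C1 distance of 2.46 Å at the transition state.

B: How much of that bond remains there, and how far has it travelled?

A: By bond order is meant the Wiberg bond order in the IAO basis, by charge the IAO charge, at B3LYP-D3(BJ)/def2-SVP. The transition state has a bond order of 0.58 for S7-C1 at the transition state, and S7-C1 has covered 46% of the way to its product bond order.

B: What do S7-C8, C3-C1 and C8-C3 look like at that same point?

A: The calculation has a bond order of 1.35 for S7-C8, a bond order of 1.23 for C3-C1 and a bond order of 1.54 for C8-C3.

B: Which end of the breaking bond takes up electrons?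

A: The sulfur end shows 0.08 e on S7 at the reactant end of the path and -0.07 e on S7 at the transition state. The carbon end shows -0.14 e on C1 at the reactant end of the path and -0.04 e on C1 at the transition state.

B: Where does that place the transition state between the two ends, and is there any stop along the way?

A: The transition state is central, and the path runs in one stage.

B: Back to the opening question, then. What is the climb counted from?

A: Unless something else is named, barriers are counted from the minimum at the reactant end of the path and given in electronic energy, in the gas phase, at ωB97M-V/def2-TZVP//B3LYP-D3(BJ)/def2-SVP. For this ring the calculation finds a barrier that comes to 27.7 kcal/mol above the minimum at the reactant end of the path, in electronic energy at ωB97M-V/def2-TZVP//B3LYP-D3(BJ)/def2-SVP in the gas phase.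

B: And where does the step end?

A: The step ends with a reaction energy of -2.9 kcal/mol between the minima at the two ends of the path, in electronic energy at ωB97M-V/def2-TZVP//B3LYP-D3(BJ)/def2-SVP in the gas phase.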